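I begin with what the forecaster could see. It had the structures, the bonds that change, the level and the medium. It had no number from the calculation, neither an energy nor a length. I start where it started, with the drawing: `C/[CH:3]=[C:2](N)/[C:5](C)=[C:6](\C)N>>C[CH:3]1[C:2](N)=[C:5](C)[C:6]1(C)N`.

I read the left side before anything else. C3, C2, C5 and C6 run in a row, with a double bond at each end of that row. C3 bears a methyl group and a hydrogen. C2 bears an amino group. C5 bears a methyl group. C6 bears a methyl group and an amino group. Now the right side. C6-C3 forms, and the row has closed into a ring of four atoms. C2-C3 drops to a single bond. C5-C6 drops to a single bond. C2-C5 rises to a double bond. One bond forms and none breaks. The amino group on C2 still sits on a double bond. The amino group on C6 now sits on a ring carbon with four single bonds.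

Now the forecaster's reasoning, as I retell it. The forecaster reasoned that closing a four-membered ring would cost more than the new bond paid back. It argued that the amino group on C6 would lose its conjugation with a double bond. It assumed that the methyl groups on C3 and C6 would add to that cost. The forecaster concluded that the step would run uphill. It inferred that an uphill step would place the transition state late. A late transition state should have C6-C3 already short. The forecaster reasoned that the closure would cost the barrier of the ring opening plus the energy of the step. It judged that the extra cost would push the barrier upward. It guessed one value for the barrier and one for C6-C3, and it guessed a late transition state.

I put those guesses aside and go to the calculation. The level is ωB97M-V/def2-TZVP//B3LYP-D3(BJ)/def2-SVP in the gas phase and the energies are given in electronic energy, unless something else is named; a barrier is counted from the minimum at the reactant end of the path. I take the shape of the path next: the path runs in one stage. Its top carries a single imaginary frequency of 289i cm-1. Next I ask what the whole step costs between its two ends. The calculation assigns it a 5.2 kcal/mol reaction energy in electronic energy between the minima at the two ends of the path at ωB97M-V/def2-TZVP//B3LYP-D3(BJ)/def2-SVP in the gas phase. Then I ask how high the top stands. The barrier in electronic energy above the minimum at the reactant end of the path in the gas phase, always with the saddle point and the minima on both sides as optimised at B3LYP-D3(BJ)/def2-SVP, comes to 31.5 kcal/mol at B3LYP-D3(BJ)/def2-SVP, 35.4 kcal/mol at M06-2X/def2-TZVP and 34.1 kcal/mol at ωB97M-V/def2-TZVP. The blind forecast of 40.0 kcal/mol for the barrier in electronic energy above the minimum at the reactant end of the path at ωB97M-V/def2-TZVP//B3LYP-D3(BJ)/def2-SVP in the gas phase was 5.9 kcal/mol too high.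

Now to the bond that closes the ring. I watch C6-C3 along the path. The optimised structures have C6-C3 at 1.60 Å at the product end of the path and C6-C3 at 2.21 Å at the transition state. The forecast of 2.15 Å for C6-C3 was 0.06 Å too short, which counts as a hit.

What remains is the look of the top of the path. How far has each changing bond come, and what happens at the two ends of the row? By bond order is meant the Wiberg bond order in the IAO basis, by charge the IAO charge, at B3LYP-D3(BJ)/def2-SVP. I take the charges at those ends now. The calculation has C3 with a charge of -0.24 e at the reactant end of the path and C3 with a charge of -0.23 e at the transition state. At the opposite end it has C6 with a charge of 0.13 e at the reactant end of the path and C6 with a charge of 0.17 e at the transition state. I commit to the bonds next. The computed structure carries a bond order of 0.46 for C6-C3. Beside it stand a bond order of 1.25 for C2-C3, a bond order of 1.47 for C2-C5 and a bond order of 1.20 for C5-C6. C6-C3 has covered 47% of the way to its product bond order. On where the top of the path lies, the blind forecast that the transition state would be late does not hold: the transition state is central.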